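How far does the barrier of this step depend on the kind of calculation, and what should I allow for on a next step of its kind?

Let us begin with the groups that sit on or next to the reacting atoms, as drawn in `FC(F)(F)[C:4]([CH:2]=[CH2:5])=[O:9].CCO[CH:6]=[CH2:7]>>CCO[C@@H:6]1[O:9][C:4](C(F)(F)F)=[CH:2][CH2:5][CH2:7]1`. The step drawn here, read from left to right, is a hetero-Diels-Alder reaction of a heterodiene with an alkene.

One molecule is a vinyl ketone. Its carbonyl carbon C4 bears the trifluoromethyl group and is double-bonded to O9. C4 is also joined to C2, which carries one hydrogen and is double-bonded to the methylene end C5. Read along the chain, O9, C4, C2 and C5 are the four atoms of the heterodiene. The other molecule is ethyl vinyl ether. Its C6 carries one hydrogen and the ethoxy group, attached through the ether oxygen, and is double-bonded to the methylene end C7. These two carbons are the alkene. The ethoxy group thus sits directly on a reacting atom, and the trifluoromethyl group sits on C4, next to both O9 and C2. C5 and C7 each carry two hydrogens and no other group.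

Two bonds form, and both link the two molecules: C5-C7 joins the methylene ends, and O9-C6 joins the carbonyl oxygen to the carbon bearing the ethoxy group. C2-C4 rises to a double bond. C5-C2 drops to a single bond, and so do C4-O9 and C7-C6.

The product `CCO[C@H:6]1[CH2:7][CH2:5][CH:2]=[C:4](C(F)(F)F)[O:9]1` holds a new six-membered ring with one oxygen in it. Its one double bond carries the trifluoromethyl group at C4, and C6 is now a stereocentre bearing the ethoxy group, a hydrogen and O9.

Geometries from B3LYP-D3(BJ)/def2-SVP; on them electronic energies in the gas phase, barriers from the separated molecules. The transition state computed for this step is the exo one; the endo one lies lower in energy. The barrier of this step: 11.7 kcal/mol at B3LYP/def2-SVP; 5.3 kcal/mol at B3LYP-D3(BJ)/def2-SVP; the move, -6.4 kcal/mol. For that change the class's median is -7.4 kcal/mol over 153 steps computed alike; eight of ten lie between -8.5 kcal/mol and -6.5 kcal/mol; this step lies over the upper end of that span. In eight of ten or more of these steps the class's median, added to the barrier at B3LYP/def2-SVP, gave the barrier at B3LYP-D3(BJ)/def2-SVP to within 1.1 kcal/mol: on a next step of the class computed alike allow for that much. On this step itself 11.7 kcal/mol with the median added gives 4.3 kcal/mol, 1.0 kcal/mol from the 5.3 kcal/mol at B3LYP-D3(BJ)/def2-SVP: within that allowance.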